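How does `C/[N:4]=[C:9](\c1cccc(Cl)c1)[N:1]=[N+:3]=[N-:5]>>C[n:4]1[c:9](-c2cccc(Cl)c2)[n:1][n:3][n:5]1` get from the open chain on the left to the ring on the right?

One bond has to be made, and it is N4-N5: that new bond closes the ring. As drawn, no bond has to be broken outright. Three other bonds stay in place, C9-N1, N4-C9 and N3-N5, and the calculation has them change in order. By bond order is meant the Wiberg bond order in the IAO basis. By that measure C9-N1 goes up in order, and N4-C9 and N3-N5 go down.

Now read the left side atom by atom. N4 carries the methyl group and is joined by a double bond to C9. C9 carries a benzene ring with one chlorine on it, and it also carries the azide chain, N1, N3 and N5 in a row. N3 has a formal positive charge, and N5, at the free end of the chain, has a formal negative charge. On the right side the methyl group is still on N4 and the benzene ring is still on C9. Trace the atoms from N4 through C9, N1 and N3 to N5: the new bond joins the two ends of that run. The ring on the right has five atoms, four nitrogens and one carbon.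

As drawn, from left to right, this step is an azide-tetrazole ring closure.

That leaves several things open, and you can take them in turn. How far apart are N4 and N5 on the path, and at what energy? Where does the transition state lie? How high is it? Is there an intermediate between the two sides? At what point is the new bond half made?

A word on the energies to come: the level is B3LYP-D3(BJ)/def2-SVP in the gas phase and the energies are given in electronic energy, unless something else is named; a barrier is counted from the minimum at the reactant end of the path.

Start with the gap that has to close, the one between N4 and N5. At 1% of the stretch of the path in which the bonds change the electronic energy at B3LYP-D3(BJ)/def2-SVP in the gas phase is 9.9 kcal/mol above the minimum at the reactant end of the path, with N4-N5 at 2.52 Å (bond order 0.11).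

Next, look for the top of the climb. Where on the path does it lie? The transition state lies at 32% of the stretch of the path in which the bonds change. How does that place compare with the progress of the bonds? Judged by how far the bond changes have come, the transition state is early.

How high is that top? The calculation puts the climb at a 13.1 kcal/mol barrier in electronic energy above the minimum at the reactant end of the path at B3LYP-D3(BJ)/def2-SVP in the gas phase, with a 13.8 kcal/mol barrier in electronic energy above the minimum at the reactant end of the path at ωB97M-V/def2-TZVP//B3LYP-D3(BJ)/def2-SVP in the gas phase beside it.

Is there a stop on the way, an intermediate between the two sides? The path runs in one stage.

Now stay with N4-N5 beyond the top. At what point of the path is this new bond half made? N4-N5 reaches half of its change at 59% of the stretch of the path in which the bonds change.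

Then measure the same two nitrogens once again. At 76% of the stretch of the path in which the bonds change the electronic energy at B3LYP-D3(BJ)/def2-SVP in the gas phase is 1.7 kcal/mol above the minimum at the reactant end of the path, with N4-N5 at 1.69 Å (bond order 0.86).

The point at 76% of that stretch is not the path's end: its energy stands 19.7 kcal/mol above the minimum at the product end of the path. The step comes out at a -18.0 kcal/mol reaction energy in electronic energy between the minima at the two ends of the path at B3LYP-D3(BJ)/def2-SVP in the gas phase.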